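The first thought on seeing these structures goes to what is tied to what: `C/[CH:6]=[CH:9]/[CH:2]=[CH:8]/COC/[CH:7]=[CH:4]/F>>C[C@@H:6]1[CH:9]=[CH:2][C@@H:8]2COC[C@@H:7]2[C@H:4]1F`. The step drawn here, read from left to right, is an intramolecular Diels-Alder reaction. In the drawing, C6, C9, C2 and C8 form a chain of four carbons with two double bonds, and C6 bears a methyl group. C4 bears fluorine and is double-bonded to C7. C8 reaches C7 through a methylene, an ether oxygen and a second methylene. Two bonds form, C6-C4 and C8-C7. C9-C2 rises to a double bond, and C6-C9, C2-C8 and C4-C7 each drop to a single bond. The product holds a six-membered carbon ring fused to a five-membered ring that contains the oxygen.

The forecaster reasoned that the tether would pin the C8 end of the diene. It reasoned that C8-C7 should be the more advanced bond at the saddle point and the shorter of the two. The forecaster expected C6-C4 to lag and stay the longer bond as the link between a methyl-bearing and a fluorine-bearing carbon. The forecaster judged that fluorine would give the dienophile little activation. It reasoned that this neutral tethered step should have a barrier a little below that of a simple intermolecular parent. The forecaster pictured a partly flattened diene with double bonds only moderately stretched. It concluded that the saddle point should lie in the central region between reactant and product.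

What has to be known first is whether this step has a saddle point at all. The calculation locates one with a single imaginary frequency of 527i cm-1. The ring fusion there is cis. How far apart do the reacting carbons stand at that point? The optimised structure has a C6-C4 distance of 2.25 Å at the transition state. The forecast of 2.35 Å for C6-C4 is 0.10 Å longer than the calculated value and counts as a hit. The second new bond comes in at a C8-C7 distance of 2.22 Å. The forecast of 2.15 Å for C8-C7 is 0.07 Å shorter than the calculated value and counts as a hit. Can the two distances be told apart? C6-C4 at the transition state, 2.25 Å, and C8-C7, 2.22 Å, are about the same. A distance means little without a yardstick, and the finished bonds supply it: a C6-C4 distance of 1.52 Å at the product end of the path, with a C8-C7 distance of 1.54 Å.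

How much energy separates the two ends of the step? Before any figure, the terms must be fixed: energies are given in electronic energy at PBE0-D3(BJ)/def2-TZVP//B3LYP-D3(BJ)/def2-SVP in the gas phase and a barrier is counted from the minimum at the reactant end of the path, unless something else is named. The step carries a -46.6 kcal/mol reaction energy at PBE0-D3(BJ)/def2-TZVP//B3LYP-D3(BJ)/def2-SVP in the gas phase, in electronic energy, between the minima at the two ends of the path. And what is the height of the climb between those ends? The calculation assigns the step a 20.2 kcal/mol barrier at PBE0-D3(BJ)/def2-TZVP//B3LYP-D3(BJ)/def2-SVP in the gas phase, in electronic energy, above the minimum at the reactant end of the path. The blind forecast of 24.0 kcal/mol for the barrier in electronic energy above the minimum at the reactant end of the path at PBE0-D3(BJ)/def2-TZVP//B3LYP-D3(BJ)/def2-SVP in the gas phase lies 3.8 kcal/mol over the calculated value.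

One question remains: where on the path does the saddle point lie? Distances alone leave that open, and a second measure has to be defined: by bond order is meant the Wiberg bond order in the IAO basis, by charge the IAO charge, at B3LYP-D3(BJ)/def2-SVP. The new links stand at a C6-C4 bond order of 0.35 at the transition state and a C8-C7 bond order of 0.35. The old framework shows a C9-C2 bond order of 1.40, a C6-C9 bond order of 1.47 and a C2-C8 bond order of 1.46, with a C4-C7 bond order of 1.47 in the remaining bond. How much of the change do those values represent? The two forming bonds have made 36% of their change in bond order on average. Does either new bond stand apart from the other? C8-C7 and C6-C4 are about equally far along at the transition state. And does the path pause anywhere? Along the path the bonds change in one stage. On the position of the saddle point, the blind forecast that the transition state would be central does not hold: the saddle point is early.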